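In `CNC(=O)[C@H]1C[C@@H:4]2[N:5]=[N:2][C@H:7]1[CH:3]=[N:9]2>>CNC(=O)[C@H]1C[CH:4]=[N:9][CH:3]=[CH:7]1.[N:2]#[N:5]`, two bonds have to break, C7-N2 and N5-C4, and no bond forms between atoms that were apart. The step drawn here, read from left to right, is a retro-Diels-Alder loss of dinitrogen from the bridged adduct of an azine and an alkene or allene. What else has to change in the drawing? N2-N5 rises to a triple bond, C7-C3 rises to a double bond, C4-N9 rises to a double bond, and N9-C3 drops to a single bond. The two nitrogen atoms leave as dinitrogen, and the ring left behind has six atoms and still carries the methylamide group.

Two things have to be known about this step: how high the saddle point stands, and what energy separates the two sides. Yet a barrier is always a barrier at some level, so a sceptic first asks where the structures come from. The saddle point and the minima on both sides were optimised at B3LYP-D3(BJ)/def2-SVP, and each further level here is a single point on those structures. The level is B3LYP-D3(BJ)/def2-SVP in the gas phase, the energies are given in electronic energy and a barrier is counted from the reactant at its lowest located minimum, unless something else is named.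

How high is the saddle point, then? The calculation finds a 7.6 kcal/mol barrier above the reactant at its lowest located minimum, in electronic energy at B3LYP-D3(BJ)/def2-SVP in the gas phase. And the two sides of the step? They are separated by a reaction energy of -31.6 kcal/mol between the separate, relaxed molecules of the two sides, in electronic energy at B3LYP-D3(BJ)/def2-SVP in the gas phase.

What does a second level make of the same structures? The first single point yields a 7.2 kcal/mol barrier above the reactant at its lowest located minimum, in electronic energy at B3LYP/6-31G(d)//B3LYP-D3(BJ)/def2-SVP in the gas phase. For the two sides, it brings a reaction energy of -34.1 kcal/mol between the separate, relaxed molecules of the two sides, in electronic energy at B3LYP/6-31G(d)//B3LYP-D3(BJ)/def2-SVP in the gas phase. What is the shift in the barrier against the level of the geometry? Here, going from B3LYP-D3(BJ)/def2-SVP to B3LYP/6-31G(d)//B3LYP-D3(BJ)/def2-SVP, in electronic energy in the gas phase, moves the barrier, counted from the reactant at its lowest located minimum, by 0.4 kcal/mol: the two values count as about the same.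

The same questions go to a third level. The second single point yields an 11.9 kcal/mol barrier above the reactant at its lowest located minimum, in electronic energy at ωB97X-D/6-311+G(d,p)//B3LYP-D3(BJ)/def2-SVP in the gas phase. For the two sides, the computed value is a reaction energy of -33.7 kcal/mol between the separate, relaxed molecules of the two sides, in electronic energy at ωB97X-D/6-311+G(d,p)//B3LYP-D3(BJ)/def2-SVP in the gas phase. And the shift in the barrier this time? Here, going from B3LYP-D3(BJ)/def2-SVP to ωB97X-D/6-311+G(d,p)//B3LYP-D3(BJ)/def2-SVP, in electronic energy in the gas phase, raises the barrier, counted from the reactant at its lowest located minimum, by 4.3 kcal/mol.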